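What changes in this step, bond by bond, and what barrier does it carry?

Let us start with what the drawing itself offers, the groups on and next to the reacting atoms: `CC(C)C[C:9]([N-:8][N+:3]#[C:4]C)=[O:1]>>CC(C)C[c:9]1[n:8][n:3][c:4](C)[o:1]1`. As drawn, from left to right, this step is a ring closure of an N-acyl nitrile imine to a 1,3,4-oxadiazole.

Read the left side along its chain. C9 is a carbonyl carbon: it holds O1 by a double bond, carries an isobutyl group, and has N8 as its third neighbour. N8 bears a formal negative charge and has two neighbours, C9 and N3. N3 bears a formal positive charge and is joined to C4 by a triple bond. C4 carries a methyl group. The acyl group therefore sits on N8, and the reactant as a whole is neutral, with its two opposite formal charges on adjacent nitrogens.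

Now trace the chain of atoms O1, C9, N8, N3, C4. O1 stands at one end and C4 at the other. One bond forms in this step: C4-O1 is the new bond, and it joins those two ends, so a ring closes. No bond breaks as drawn. Three bonds change their order instead. C9-O1 drops to a single bond. N8-C9 rises to a double bond. C4-N3 goes from a triple bond to a double bond.

The product, `C[c:4]1[n:3][n:8][c:9](CC(C)C)[o:1]1`, is a five-membered ring of one oxygen, two nitrogens and two carbons, with both formal charges gone; O1 now links C9 and C4, which keep their isobutyl and methyl groups.

Gas phase, electronic energies, barriers from the reactant at its lowest located minimum; the geometries come from B3LYP-D3(BJ)/def2-SVP. 6.5 kcal/mol at B3LYP-D3(BJ)/def2-SVP, 4.5 kcal/mol at ωB97M-V/def2-TZVP: this step's barrier moves by -2.0 kcal/mol between the two. The 49 steps of its class computed alike show -1.4 kcal/mol in the median for that change, eight of ten between -2.2 kcal/mol and -1.3 kcal/mol: this step lies inside that span. What to allow for on a next step of this class computed alike: 0.8 kcal/mol around the barrier at B3LYP-D3(BJ)/def2-SVP with the class's median added, as in eight of ten or more of these steps. This step's own sum, 5.1 kcal/mol, misses its barrier at ωB97M-V/def2-TZVP by 0.6 kcal/mol: within the allowance; taken as it is, the barrier at B3LYP-D3(BJ)/def2-SVP misses that at ωB97M-V/def2-TZVP by 2.0 kcal/mol; this step is itself among the 49 steps counted.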